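Two bonds have to be made in `CS(=O)(=O)[N:2]=[N+:5]=[N-:7].C[C:9]#[C:8]Br>>CS(=O)(=O)[n:2]1[n:5][n:7][c:8](Br)[c:9]1C`: N2-C9 and N7-C8. No bond has to break outright as drawn. The atoms of C9-C8 and of N5-N7 stay joined in the product. The product is a five-membered ring. The step drawn here, read from left to right, is a 1,3-dipolar cycloaddition of an azide to an alkyne. Partner A is `CS(=O)(=O)[N:2]=[N+:5]=[N-:7]`, which bears N2, N5 and N7, and partner B is `C[C:9]#[C:8]Br`, which bears C8 and C9.

N2 carries the methylsulfonyl group, C9 a methyl group and C8 a bromine atom. The new bond N2-C9 therefore joins the sulfonyl-bearing nitrogen to the methyl-bearing carbon, and the new bond N7-C8 joins the terminal nitrogen to the bromine-bearing carbon. N5 stands between N2 and N7 and takes no new bond. With different groups at the two ends, several questions are open. How close have the atoms of each new bond come at the saddle point? Has one new bond gone clearly ahead of the other? Where between the two ends of the path does the saddle point lie?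

The optimised structure has 2.29 Å for N2-C9 and 2.14 Å for N7-C8 at the transition state. To say how far each bond has come, a measure is needed: by bond order is meant the Wiberg bond order in the IAO basis, by charge the IAO charge, at B3LYP-D3(BJ)/def2-SVP. On that measure, N2-C9 stands at 18% of its change in bond order at the transition state, and N7-C8 stands at 23% of its change in bond order. N7-C8 and N2-C9 are about equally far along at the transition state, with a synchronicity of 0.89 at the transition state. Across the two bonds, the two forming bonds have made 21% of their change in bond order on average at the transition state, and the saddle point is early. As for the shape of the whole path, the path runs in one stage.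

What of the links between atoms that stay joined? The same structure has a bond order of 2.17 for N5-N7 at the transition state and a bond order of 2.43 for C9-C8. Does charge pass between the partners on the way to this point? In the calculation, partner A has taken up 0.08 e of charge at the transition state, and partner B has given up 0.08 e of charge at the transition state.

How high is the barrier? Here, energies are given in free energy (harmonic, 1 M) at ωB97M-V/def2-TZVP//B3LYP-D3(BJ)/def2-SVP in the gas phase and a barrier is counted from the complex of the two partners, unless something else is named. For this step the calculation gives a 27.9 kcal/mol barrier at ωB97M-V/def2-TZVP//B3LYP-D3(BJ)/def2-SVP in the gas phase, in free energy (harmonic, 1 M), above the complex of the two partners.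

What does it cost, in electronic energy, to bend each partner into shape? The electronic distortion energy of partner A at B3LYP-D3(BJ)/def2-SVP in the gas phase, 21.2 kcal/mol, is larger than that of partner B, 10.8 kcal/mol. Opposite these costs stands an electronic interaction energy of -16.9 kcal/mol between the two distorted partners at the transition state at B3LYP-D3(BJ)/def2-SVP in the gas phase.

Where does the step end? The path closes with a reaction energy of -57.2 kcal/mol at ωB97M-V/def2-TZVP//B3LYP-D3(BJ)/def2-SVP in the gas phase, in free energy (harmonic, 1 M), between the minima at the two ends of the path.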